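Notes on one step, structures as drawn: `c1(N(C)C)nc(C(N=C(N)N)=O)c(n[c:8]1[Cl:6])N.[n-:4]1nccc1>>CN(C)c1[c:8](nc(N)c(n1)C(=O)N=C(N)N)-[n:4]1nccc1.[Cl-:6]`. In the forecaster's view the two ring nitrogens should help carry the negative charge, and the carbonyl group para to C8 should take up charge as well. What happens here is an attack by an anionic nucleophile at an aromatic carbon that carries a halogen. C8-N4 forms and C8-Cl6 breaks. The ring of the substrate has six atoms, and it also carries an amino group and a dimethylamino group, the latter on the carbon next to C8.

The forecaster reasoned that both of these groups would push electron density into the ring. It judged the pyrazolide to be a delocalised, fairly soft anion. The forecaster thought the pyrazolide more basic than chloride, so it expected a step that runs downhill overall. The forecaster reasoned that the two partners should be strongly bound in the gas phase through weak contacts from guanidine or amino hydrogens to the anion. Giving up part of those contacts to reach C8 should raise the barrier, and the ring donors should raise it too. The naked anion should lower it. The forecaster expected a somewhat early to central transition state. It expected a long C8-N4 bond there, well beyond a normal bond between a ring carbon and nitrogen. It expected a moderate stretch of C8-Cl6 as the ring carbon pyramidalises.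

Now the calculation. Behind structures and energies stands OrbMol v2 (a neural network potential). Counting starts at the complex of the two partners, in gas-phase electronic energy.

The height of the step comes first: the computed step has a barrier of 4.7 kcal/mol. The blind forecast of 16.0 kcal/mol for the barrier proved 11.3 kcal/mol too high. For the overall energy change, the calculation shows a reaction energy of -54.9 kcal/mol from start to end of the path, where the products stay together as one complex. The barrier counts from one arrangement and conformer of the partners, and a lower one may exist.

On to the bonds. GFN2-xTB provided both the charges and the Wiberg bond orders. The new bond carries a bond order of 0.29 for C8-N4 in the transition state. The optimised structures have C8-N4 of length 1.42 Å at the path's end and a C8-N4 distance of 2.14 Å in the transition state. The forecast of 1.85 Å for C8-N4 lay 0.29 Å too short.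

The bond to chlorine carries a bond order of 0.94 for C8-Cl6. Its geometry comes with C8-Cl6 measuring 1.74 Å in the path's first minimum and a C8-Cl6 distance of 1.75 Å at the transition state. The guess of 1.98 Å for C8-Cl6 lay 0.23 Å too long. The potential imitates ωB97M-V/def2-TZVPD. To match DFT on like steps, the energy of the saddle point was lowered by three tenths of a kcal/mol.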